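`C/[C:5](=[CH:4]\O)[CH:7](C)[OH:6]`

Question: how does the hydroxyl group on C7 of `C/[C:5](=[CH:4]\O)[CH:7](C)[OH:6]` reach C4 to give `C/C=C(\C)C(O)O`, what does the transition state look like, and how high does it lie?

The forecaster could see the two structures, the list of bonds that change, and the level and medium of the calculation that was to come. It could see no energy, no length and no bond order. The labelled reaction is `C/[C:5](=[CH:4]\O)[CH:7](C)[OH:6]>>C/[C:5]([CH:4](O)[OH:6])=[CH:7]\C`. In the reactant C4 and C5 share a double bond, C4 carries a hydroxyl group of its own, C5 carries a methyl group, and C7 carries a methyl group and the hydroxyl oxygen O6. In the product O6 sits on C4, which now bears two hydroxyl groups, and the double bond lies between C5 and C7. C4-O6 forms and C7-O6 breaks. C5-C4 drops to a single bond, while C7-C5 rises to a double bond. The reacting atoms C4, C5, C7 and O6 form a ring of four atoms at the transition state.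

The forecaster reasoned that a shift of an oxygen substituent from one end of a three-carbon unit to the other would be costly in itself. It thought that the migration would have ionic character, with the carbon fragment expected to take on positive charge as the bond at C7 stretches. The forecaster argued that the hydroxyl group on C4 would donate into that charge, and that the methyl groups on C5 and C7 would do the same. Both effects were expected to bring the barrier down from what a bare hydrocarbon would need. The forecaster judged that the two sides would be close in energy, so it expected a roughly symmetric saddle point placed centrally. Both carbon-oxygen distances should then be long. The forming one was expected to be slightly the longer, because the forecaster pictured C4 as the terminus that would carry less of the positive charge.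

Now the calculation, beginning with geometry. The oxygen starts from C7-O6 at 1.43 Å at the reactant end of the path. The optimised saddle point has C4-O6 at 2.20 Å at the transition state. On this forming bond, the forecast of 2.05 Å for C4-O6 came out 0.15 Å too short, which counts as a hit. The bond to the carbon that O6 leaves appears as C7-O6 at 2.20 Å. The forecast of 2.00 Å for C7-O6 came out 0.20 Å too short. The saddle point carries a single imaginary frequency of 473i cm-1.

How far have the bonds come at this point? A word on terms is needed: by bond order is meant the Wiberg bond order in the IAO basis, by charge the IAO charge, at B3LYP-D3(BJ)/def2-SVP. The two bonds to oxygen show a C4-O6 bond order of 0.32 at the transition state and a C7-O6 bond order of 0.35. In the carbon chain the computed structure has a C5-C4 bond order of 1.34 and a C7-C5 bond order of 1.46. In terms of progress, C4-O6 has covered 32% of the way to its product bond order, and C7-O6 has covered 65% of the way to its product bond order. For the pair, the two forming and breaking bonds have made 48% of their change in bond order on average. As to where the saddle point lies on the path, the blind forecast that the transition state would be central holds: the saddle point is central.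

The migrating oxygen goes from O6 with a charge of -0.54 e at the reactant end of the path to O6 with a charge of -0.78 e at the transition state. The carbon that receives it goes from C4 with a charge of 0.04 e at the reactant end of the path to C4 with a charge of 0.21 e at the transition state.

What remains is the height. For the energies, what follows is electronic energy at ωB97M-V/def2-TZVP on geometries from B3LYP-D3(BJ)/def2-SVP in the gas phase wherever nothing else is named, with each barrier counted from the minimum at the reactant end of the path. The two ends of the path are separated by a reaction energy of -4.0 kcal/mol in electronic energy between the minima at the two ends of the path at ωB97M-V/def2-TZVP//B3LYP-D3(BJ)/def2-SVP in the gas phase. At this level the two ends lie further apart in energy than the forecaster expected, with the product the lower. Between them the calculation finds a 60.4 kcal/mol barrier in electronic energy above the minimum at the reactant end of the path at ωB97M-V/def2-TZVP//B3LYP-D3(BJ)/def2-SVP in the gas phase. For this quantity, the blind forecast of 46.0 kcal/mol for the barrier in electronic energy above the minimum at the reactant end of the path at ωB97M-V/def2-TZVP//B3LYP-D3(BJ)/def2-SVP in the gas phase came out 14.4 kcal/mol too low.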